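What can be read off the drawings before any number is asked for? The imine `C[C:6]([CH3:8])=N` has C6 at its centre, doubly bonded to nitrogen and carrying two methyl groups, one of which is C8. The diol `CC(O)[OH:1]` has two hydroxyl groups on one carbon; O1 and H1 belong to one of them. The products are `[H]/N=[C:6](\C)[O:1]C(C)O` and methane, `[CH4:8]`. Comparing the two sides, O1-C6 forms and H1-C8 forms, while O1-H1 breaks and C8-C6 breaks. The four reacting atoms make a ring of four at the saddle point.

What would one guess from this alone? The forecaster reasoned that a methyl group is a very poor leaving group and that nothing nearby would stabilise negative charge on C8. It also thought the small ring would add to the cost, so a very high barrier was expected. The forecaster argued that the imine carbon could accept O1 by shifting density onto nitrogen, which should ease the cost somewhat. The forecaster thought that the methyl group could leave only once the oxygen pushes it out, so O1 should be well bound to C6 at the saddle point. It reasoned that C8 is scarcely basic, so H1 was expected to be partly transferred but closer to oxygen. O1-C6 should therefore be further along than O1-H1.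

Bond orders (Wiberg, IAO basis) and IAO charges are ours, at B3LYP-D3(BJ)/def2-SVP on the geometries of the RGD1 data set. The saddle point and the energies are that set's own: electronic energies at B3LYP-D3/TZVP in the gas phase, each side as the set optimised it, each molecule on its own. The set assigned the saddle point to this reaction with a trained classifier, and it reports no path followed from it at a DFT level.

How long are the four bonds at the saddle point? The optimised structure has H1-C8 at 1.57 Å and O1-C6 at 1.61 Å and O1-H1 at 1.10 Å and C8-C6 at 2.11 Å at the transition state. On the carbon-oxygen distance: the forecast of 1.55 Å for O1-C6 is 0.06 Å shorter than the calculated value and counts as a hit. The forecast of 1.20 Å for O1-H1 is 0.10 Å longer than the calculated value and counts as a hit.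

Lengths of unlike bonds are hard to set side by side, and what has to be known next is each bond's share of its change. For the two bonds at C6, O1-C6 stands at 61% of its change in bond order, and C8-C6 stands at 59% of its change in bond order. For the two bonds to H1, O1-H1 stands at 38% of its change in bond order, and H1-C8 stands at 25% of its change in bond order. Now the pair at O1. The forecast that O1-C6 would be further along than O1-H1 at the transition state holds: at the transition state, O1-C6 is further along than O1-H1; by the shares of their change, 61% for O1-C6 and 38% for O1-H1. Where does the methyl carbon stand between its two partners? At the transition state, C8-C6 is further along than H1-C8. How evenly do the four changes run? The analysis yields a synchronicity of 0.79 at the transition state, and on average the four forming and breaking bonds stand at 46% of their change in bond order at the transition state. This is a central transition state.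

Only now the question of height. The calculation finds a barrier above the separate reactants that comes to 74.3 kcal/mol. Against that number, the blind forecast of 80.0 kcal/mol for the barrier lies 5.7 kcal/mol over the calculated value. How do the two sides compare? Imidate and methane stand at a -14.7 kcal/mol reaction energy. For the way back the same saddle point means an 89.0 kcal/mol reverse barrier above the separate products.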